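Notes to self on the ring closure of `CC(=O)[CH:5]=[N+:3]=[N-:9]` with `FC(F)(F)[C:2]#[CH:4]`, giving `CC(=O)[C@@H:5]1[N:3]=[N:9][C:2](C(F)(F)F)=[CH:4]1`.

Bonds to keep track of, by label. C5-C4 forms. N9-C2 forms. These are the only new bonds, and no bond is drawn as broken. Inside the diazo compound, C5-N3 drops to a single bond. In the alkyne, C4-C2 drops to a double bond. N3-N9 also changes its order in the calculation, though it is drawn double on both sides of the arrow, and I leave it at that.

Who carries what, read off the labelled structures. C5 is the carbon of the diazo compound that bears the acetyl group and one hydrogen. N3 is the middle nitrogen with the formal positive charge, and N9 is the terminal nitrogen with the formal negative charge. On the alkyne, C2 bears the trifluoromethyl group and C4 is the end with the hydrogen. So the carbon next to the acetyl group joins the unsubstituted alkyne carbon, and the terminal nitrogen joins the carbon with the trifluoromethyl group. The formal charges are gone in the product, and C5 becomes a stereocentre. At the transition state the reacting atoms C5, N3, N9, C2 and C4 form a ring of five atoms, and the acetyl carbonyl group is s-trans to the C5-N3 bond.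

Questions for the walk along the path. How many stages does the path have? Where on it does the transition state lie? How high is the barrier? At which point does each of the two new bonds reach the midpoint of its change? What do the ring bonds look like at the product end?

Conventions, once: bond orders are Wiberg bond orders in the IAO basis; and unless something else is named, an energy here is an electronic energy at B3LYP-D3(BJ)/def2-SVP in the gas phase, and a barrier is counted from the complex of the two partners.

On the overall shape, the path runs in one stage.

Start at the reactant end and look at the two gaps that have to close, carbon to carbon and nitrogen to carbon. 2% into the stretch of the path in which the bonds change, the electronic energy at B3LYP-D3(BJ)/def2-SVP in the gas phase stands at 10.1 kcal/mol above the complex of the two partners; C5-C4 is 2.59 Å long (bond order 0.07), N9-C2 is 2.61 Å long (0.05).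

Next thing to locate is the top of the profile. According to the calculation, the transition state comes at 34% of the stretch of the path in which the bonds change, and judged by how far the bond changes have come, the transition state is early. The climb comes out as a barrier of 17.9 kcal/mol in electronic energy above the complex of the two partners at B3LYP-D3(BJ)/def2-SVP in the gas phase. A single point on the same geometry gives a barrier of 19.2 kcal/mol in electronic energy above the complex of the two partners at ωB97M-V/def2-TZVP//B3LYP-D3(BJ)/def2-SVP in the gas phase.

Now the two new bonds, each on its own. In the computed bond orders, C5-C4 reaches half of its change at 45% of the stretch of the path in which the bonds change. For the other one, N9-C2 reaches half of its change at 56% of that stretch.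

Last stop is the product end, where the thing to check is the pair of ring bonds that did not exist at the start, and where the energy stands. 97% into the stretch of the path in which the bonds change, the electronic energy at B3LYP-D3(BJ)/def2-SVP in the gas phase stands at 32.1 kcal/mol below the complex of the two partners; C5-C4 is 1.52 Å long (bond order 1.00), N9-C2 is 1.56 Å long (0.99).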